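Frontier orbital energies open the analysis of the step `CC[C:1]#[N+:7][O-:6].C[C:2](c1ncco1)=[S:8]>>CC[C:1]1=[N:7][O:6][C@:2](C)(c2ncco2)[S:8]1`. In this step, partner A is `CC[C:1]#[N+:7][O-:6]`, which bears C1, O6 and N7, and partner B is `C[C:2](=[S:8])c1ncco1`, which bears C2 and S8. The calculation places the HOMO of partner A at -6.8 eV at B3LYP-D3(BJ)/def2-SVP and the LUMO of partner A at 0.6 eV at B3LYP-D3(BJ)/def2-SVP. The second molecule has the HOMO of partner B at -6.0 eV at B3LYP-D3(BJ)/def2-SVP and the LUMO of partner B at -2.8 eV at B3LYP-D3(BJ)/def2-SVP. Pairing the occupied orbital of each molecule with the empty orbital of the other gives two gaps, and the gap from the HOMO of partner B to the LUMO of partner A at B3LYP-D3(BJ)/def2-SVP, 6.5 eV, is larger than the gap from the HOMO of partner A to the LUMO of partner B at B3LYP-D3(BJ)/def2-SVP, 4.0 eV.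

As drawn, from left to right, this step is a 1,3-dipolar cycloaddition of a nitrile oxide to a thiocarbonyl group.

The structures show what has to happen. In partner A, C1 carries an ethyl group and is triply bonded to N7, which bears the formal positive charge, while O6 bears the formal negative charge. In partner B, C2 carries a methyl group and a five-membered ring holding nitrogen and oxygen, and it is doubly bonded to S8. Two bonds form, C1-S8 and O6-C2, and these close a new five-membered ring. C1-N7 is drawn triple on the left and double on the right, and S8-C2 drops to a single bond. Do the two new bonds arise in a single passage over one saddle point? Which of them changes first? How far along the path does the transition state lie, and which partner gives electrons?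

The bond orders are of Wiberg's kind, in the IAO basis and the charges are IAO charges, at B3LYP-D3(BJ)/def2-SVP. In the calculation, the path has a single stage. As for the sequence, along the path C1-S8 changes before O6-C2. The saddle point, with a single imaginary frequency of 315i cm-1, has lengths of 2.36 Å for C1-S8 and 2.42 Å for O6-C2 at the transition state. The closed ring has C1-S8 measuring 1.78 Å at the product end of the path and O6-C2 measuring 1.44 Å. Measured by bonding, C1-S8 stands at 31% of its change in bond order at the transition state, and O6-C2 stands at 19% of its change in bond order. On average the two forming bonds stand at 25% of their change in bond order, and the transition state is early. Within the reacting ring, the saddle point also has a bond order of 2.13 for C1-N7 at the transition state, a bond order of 1.53 for S8-C2 and a bond order of 1.39 for N7-O6.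

The direction of electron flow comes from the charges on the two partners: partner A has given up 0.03 e of charge at the transition state, and partner B has taken up 0.03 e of charge at the transition state.

How high is this saddle point, and where does the step end? Unless the sentence names something else, read every energy as electronic energy at ωB97M-V/def2-TZVP on geometries from B3LYP-D3(BJ)/def2-SVP in the gas phase and every barrier as measured from the complex of the two partners. The climb comes out as a 10.4 kcal/mol barrier in electronic energy above the complex of the two partners at ωB97M-V/def2-TZVP//B3LYP-D3(BJ)/def2-SVP in the gas phase. The end of the path lies at a reaction energy of -36.5 kcal/mol in electronic energy between the minima at the two ends of the path at ωB97M-V/def2-TZVP//B3LYP-D3(BJ)/def2-SVP in the gas phase.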